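Bonds to make in `Cc1cccc([C:3]#[N+:1][S-:5])c1.CO[CH:8]=[CH2:7]>>CO[C@H:8]1[C:3](c2cccc(C)c2)=[N:1][S:5][CH2:7]1`: C3-C8 and S5-C7, and no bond breaks outright.

As drawn, from left to right, this step is a 1,3-dipolar cycloaddition of a nitrile sulfide to an alkene.

The molecule on the left is the nitrile sulfide, a chain of C3, N1 and S5. C3 is triple-bonded to N1 and carries a phenyl ring with a methyl group meta to C3. N1 bears the formal plus charge, S5 the formal minus charge. The molecule on the right is methyl vinyl ether: C8 carries the methoxy oxygen and one hydrogen, and C7 is the methylene end of the double bond. The pairing as drawn joins C3, the aryl-bearing carbon, to C8, the methoxy-bearing carbon, and joins S5 to C7. C8-C7 drops to a single bond. C3-N1 is drawn as a double bond in the product, and N1 is singly bonded to S5. The product is a neutral five-membered ring of C3, N1, S5, C7 and C8. C8 is a stereocentre there, drawn as one enantiomer.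

The zero of every barrier is the separated molecules; a solvent model enters by single points alone, on the geometries optimised in the gas phase; one level serves throughout, B3LYP-D3(BJ)/def2-SVP, and the energies are electronic. In the gas phase this step's barrier is 8.4 kcal/mol; in a conductor-like polarizable continuum model of acetonitrile it is 11.8 kcal/mol, and the shift is +3.4 kcal/mol. Taking the 570 counted steps of the class together, the same change of medium shifts the barrier by +2.6 kcal/mol in the median, and by +1.7 kcal/mol to +4.4 kcal/mol in eight of ten; this step, itself counted, lies within that span. With a further step of the class in view, the barrier in the conductor-like model of acetonitrile is estimated as the one in the gas phase plus 2.6 kcal/mol, plus or minus 1.8 kcal/mol, the span's greatest distance from the median; the margin speaks of the shift alone and leaves open whether the continuum model is right; more than half of the median shift is margin here (1.8 kcal/mol of 2.6 kcal/mol): the direction carries to a further step, the size much less so. This step's barrier by the rule is 8.4 kcal/mol plus 2.6 kcal/mol, which is 11.0 kcal/mol, beside 11.8 kcal/mol computed in the conductor-like model of acetonitrile, and that leaves 0.8 kcal/mol, inside the margin; had nothing been added, 3.4 kcal/mol would lie between the two.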